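In `O=C[C@]1(c2ccccc2)C[C@H:3]2[CH:8]=[CH:1][C@@H:5]1[C:2](=O)[O:4]2>>O=[C:2]=[O:4].O=C[C@]1(c2ccccc2)C[CH:3]=[CH:8][CH:1]=[CH:5]1`, the left-hand molecule is a bridged bicycle with two bridgehead carbons, C3 and C5. C3 carries the ring oxygen O4 and is bonded to a methylene group. C5 carries the ester carbonyl carbon C2 and is bonded to a quaternary carbon that bears a phenyl group and a formyl group. The third bridge between C3 and C5 is the double bond between C8 and C1. On the right-hand side the bridge of C2 and O4 stands apart as carbon dioxide, so C5-C2 breaks and C3-O4 breaks. O4-C2 rises to a double bond. C5-C1 rises to a double bond, C8-C3 rises to a double bond, and C1-C8 drops to a single bond. The remaining carbon ring is six-membered, holds two double bonds, and keeps the phenyl and formyl groups on its quaternary carbon.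

The step drawn here, read from left to right, is a retro-Diels-Alder loss of carbon dioxide from the bicyclic adduct of a 2-pyrone and an alkene.

The saddle point and the minima on both sides were optimised at B3LYP-D3(BJ)/def2-SVP, and every other level here is a single point on those geometries. How high is the barrier at each level? What reaction energy belongs to each level? How large is each shift against the geometry's own level?

For the energies that come now, barriers are counted from the reactant at its lowest located minimum; unless something else is named they are given in electronic energy, in the gas phase, at B3LYP-D3(BJ)/def2-SVP. For the loss of C5-C2 and C3-O4, the calculation arrives at a 31.4 kcal/mol barrier in electronic energy above the reactant at its lowest located minimum at B3LYP-D3(BJ)/def2-SVP in the gas phase. The next level in the row yields a 31.9 kcal/mol barrier in electronic energy above the reactant at its lowest located minimum at B3LYP/def2-SVP//B3LYP-D3(BJ)/def2-SVP in the gas phase. Another basis set brings a 30.7 kcal/mol barrier in electronic energy above the reactant at its lowest located minimum at B3LYP-D3(BJ)/6-31G(d)//B3LYP-D3(BJ)/def2-SVP in the gas phase. Yet another basis set comes with a 29.0 kcal/mol barrier in electronic energy above the reactant at its lowest located minimum at B3LYP-D3(BJ)/def2-TZVP//B3LYP-D3(BJ)/def2-SVP in the gas phase. A second functional stands at the end of the row, with a 35.1 kcal/mol barrier in electronic energy above the reactant at its lowest located minimum at PBE0-D3(BJ)/def2-TZVP//B3LYP-D3(BJ)/def2-SVP in the gas phase.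

Now the reaction energies. Over the whole step, the computed value is a -4.8 kcal/mol reaction energy in electronic energy between the separate, relaxed molecules of the two sides at B3LYP-D3(BJ)/def2-SVP in the gas phase. The row continues with a -11.5 kcal/mol reaction energy in electronic energy between the separate, relaxed molecules of the two sides at B3LYP/def2-SVP//B3LYP-D3(BJ)/def2-SVP in the gas phase. Next comes a -3.5 kcal/mol reaction energy in electronic energy between the separate, relaxed molecules of the two sides at B3LYP-D3(BJ)/6-31G(d)//B3LYP-D3(BJ)/def2-SVP in the gas phase. The following entry is a -11.5 kcal/mol reaction energy in electronic energy between the separate, relaxed molecules of the two sides at B3LYP-D3(BJ)/def2-TZVP//B3LYP-D3(BJ)/def2-SVP in the gas phase. The row closes with a -2.5 kcal/mol reaction energy in electronic energy between the separate, relaxed molecules of the two sides at PBE0-D3(BJ)/def2-TZVP//B3LYP-D3(BJ)/def2-SVP in the gas phase.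

What remains is the barrier level by level, set against the level on which the geometry was found. For the dispersion term, at B3LYP-D3(BJ)/def2-SVP, in electronic energy, the D3(BJ) dispersion term moves the barrier, counted from the reactant at its lowest located minimum, by 0.5 kcal/mol, which counts as about the same. For the basis set, going from B3LYP-D3(BJ)/def2-SVP to B3LYP-D3(BJ)/6-31G(d)//B3LYP-D3(BJ)/def2-SVP, in electronic energy in the gas phase, moves the barrier, counted from the reactant at its lowest located minimum, by 0.7 kcal/mol, which counts as about the same. Next, going from B3LYP-D3(BJ)/def2-SVP to B3LYP-D3(BJ)/def2-TZVP//B3LYP-D3(BJ)/def2-SVP, in electronic energy in the gas phase, lowers the barrier, counted from the reactant at its lowest located minimum, by 2.4 kcal/mol. Finally, going from B3LYP-D3(BJ)/def2-SVP to PBE0-D3(BJ)/def2-TZVP//B3LYP-D3(BJ)/def2-SVP, in electronic energy in the gas phase, raises the barrier, counted from the reactant at its lowest located minimum, by 3.7 kcal/mol.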